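`CC(=O)[C:9](C)=[N+:3]=[N-:5].c1cc([C:6]#[CH:1])ccn1>>CC(=O)[C@:9]1(C)[N:3]=[N:5][C:6](c2ccncc2)=[CH:1]1`

`CC(=O)[C:9](C)=[N+:3]=[N-:5].FC(F)[C:6]#[CH:1]>>CC(=O)[C@:9]1(C)[N:3]=[N:5][C:6](C(F)F)=[CH:1]1`

As drawn, from left to right, either reaction is a 1,3-dipolar cycloaddition of a diazo compound to an alkyne.

The single change between the two structures is the group on C6 of the alkyne: a pyridine ring in the 4-pyridyl member, a difluoromethyl group in the difluoromethyl member. The diazo compound is the same molecule in both, `CC(=O)[C:9](C)=[N+:3]=[N-:5]`. Its C9 carries a methyl group and an acetyl group and is double-bonded to N3, which is double-bonded to the terminal N5; N3 bears the formal positive charge and N5 the formal negative charge. The alkyne of the 4-pyridyl member is `[CH:1]#[C:6]c1ccncc1`, where C6 is bound to the ring carbon opposite the ring nitrogen. The alkyne of the difluoromethyl member is `[CH:1]#[C:6]C(F)F`, where C6 is bound to a carbon bearing two fluorine atoms and one hydrogen. In both, C1 is the terminal alkyne carbon and bears a hydrogen.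

In both reactions two bonds form, C9-C1 and N5-C6, and no bond breaks outright. C9-N3 drops to a single bond, and C1-C6 drops to a double bond. The changed group therefore sits directly on an atom that gains a bond, C6. The ring closed in this way has five atoms: C9, N3, N5, C6 and C1. The products are `CC(=O)[C@@:9]1(C)[CH:1]=[C:6](c2ccncc2)[N:5]=[N:3]1` and `CC(=O)[C@@:9]1(C)[CH:1]=[C:6](C(F)F)[N:5]=[N:3]1`, neutral rings in which C9 keeps its methyl and acetyl groups and C6 keeps the changed group.

No structure is optimised anew for the other kind of energy: geometries and harmonic frequencies are those of B3LYP-D3(BJ)/def2-SVP; all barriers here come from one level, B3LYP-D3(BJ)/def2-SVP, in the gas phase; a gap is called only where it is larger than 1.0 kcal/mol; the two barriers have the same kind of zero: the separated molecules; for the free energies every molecule counts as an ideal gas at 1 atm and 298.15 K; two freely moving molecules have become one body at the saddle point, which trades translation and rotation for vibration, and the free energy counts this trade where the electronic energy does not.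

In electronic energy the barrier is 12.2 kcal/mol for the 4-pyridyl member and 10.1 kcal/mol for the difluoromethyl member; between the two lies a gap of 2.1 kcal/mol, the difluoromethyl member being the lower.

For the 4-pyridyl member the barrier in free energy is 24.7 kcal/mol, for the difluoromethyl member it is 23.6 kcal/mol; between the two lies a gap of 1.1 kcal/mol, the difluoromethyl member being the lower.

From electronic energy to free energy the 4-pyridyl member's barrier moves by +12.5 kcal/mol and the difluoromethyl member's by +13.5 kcal/mol; the gap, the difluoromethyl member's barrier less the 4-pyridyl member's, goes from -2.1 kcal/mol to -1.1 kcal/mol: a move of 1.0 kcal/mol.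

Across 327 counted pairs of 313 reactions in this class, the median size of a barrier's move is 12.8 kcal/mol, that of a gap's move 0.6 kcal/mol; 1.1 kcal/mol or less is the move of eight gaps in ten; the order that is called in electronic energy, in 226 pairs, stands in free energy in 196, is turned round in none and is too close to call in 30; the count takes in this pair too.

Should a further pair of this class come up, carry the gap over from electronic energy to free energy unchanged and allow 1.1 kcal/mol, which covers eight cases of ten; a barrier by itself moves by 12.8 kcal/mol in the median, at least twice as far as a gap (0.6 kcal/mol); none of these numbers says how accurate the harmonic treatment is.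

For this pair the gap's move is 1.0 kcal/mol: within the 1.1 kcal/mol that covers eight cases of ten; the order of the two holds, with the difluoromethyl member the lower in electronic energy as in free energy.

How often such an estimate holds was counted on some computed cases of the class; for further cases it may hold less often.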